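Notes to self on a pair that differs in one alkyl group. Reading the drawings: in `C[C:8](C)(/[N:4]=[CH:7]/O)[NH2:1]` the carbon C8 carries two methyl groups, the amino nitrogen N1 and the imine nitrogen N4. N4 is double-bonded to C7, and C7 carries a hydroxyl group and a hydrogen. In the product `C[C:8](C)=[N:4][CH:7](O)[NH2:1]` the amino group sits on C7, and the double bond lies between C8 and N4. Four bonds change between the two drawings: C7-N1 forms, C8-N1 breaks, C7-N4 drops to a single bond, C8-N4 rises to a double bond. The reacting atoms N1, C8, N4 and C7 make a ring of four atoms at the saddle point.

The one change: in `CC[C:8](C)(/[N:4]=[CH:7]/O)[NH2:1]` one of the methyl groups on C8 is an ethyl group, giving `CC/[C:8](C)=[N:4]/[CH:7](O)[NH2:1]`. The varied group stands directly on an atom that gives up a bond, but takes no part in any of the four changing bonds.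

The forecaster reasoned that an ethyl group should release slightly more electron density to C8 than methyl, which should help any positive character there as N1 departs. It also thought that the extra size of ethyl would count for something as C8 flattens. The forecaster judged both effects to be tiny, since the added carbon would sit one bond removed from the reacting centre. It expected the four-membered ring itself to fix the cost of the step, so the two barriers should come out about equal.

Conventions before any energy: what follows is electronic energy at B3LYP-D3/TZVP in the gas phase wherever nothing else is named, with each barrier counted from the reactant as the data set optimised it on its own. The energies are the RGD1 data set's own, at B3LYP-D3/TZVP; the set assigned each saddle point to its reaction with a trained classifier and reports no path followed from any of them at a DFT level; bond orders and charges are ours, at B3LYP-D3(BJ)/def2-SVP on the data set's geometries.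

On the two barriers: the blind forecast that the two barriers would come out about the same holds: the barrier in electronic energy at B3LYP-D3/TZVP in the gas phase (above the reactant as the data set optimised it on its own) for the methyl member, 51.5 kcal/mol, and that for the ethyl member, 51.4 kcal/mol, are about the same. Put as a difference, the barrier in electronic energy at B3LYP-D3/TZVP in the gas phase (above the reactant as the data set optimised it on its own) of the ethyl member and that of the methyl member lie 0.1 kcal/mol apart, which counts as about the same.

Now the saddle points. For everything on bond change, by bond order is meant the Wiberg bond order in the IAO basis, at B3LYP-D3(BJ)/def2-SVP on the data set's geometries. The varied group sits on C8. The bond to ask about is C8-N1, set against C7-N1. For methyl: at the transition state of the methyl member, C8-N1 is less advanced than C7-N1. For ethyl: at the transition state of the ethyl member, C8-N1 is less advanced than C7-N1. On position, the transition state is central in both members. Setting the members side by side, the two members are about the same in the mean share of their change in bond order that the two forming and breaking bonds have made, the share of its change in bond order that C7-N1 has made, the share of its change in bond order that C8-N1 has made and the synchronicity, all at the transition state.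

Finally the two sides of the step, member by member. The calculation gives a reaction energy of -0.2 kcal/mol in electronic energy at B3LYP-D3/TZVP in the gas phase (between the molecules of the two sides, each as the data set optimised it on its own) for the methyl member. It gives a reaction energy of -0.7 kcal/mol in electronic energy at B3LYP-D3/TZVP in the gas phase (between the molecules of the two sides, each as the data set optimised it on its own) for the ethyl member. Set side by side, the reaction energy in electronic energy at B3LYP-D3/TZVP in the gas phase (between the molecules of the two sides, each as the data set optimised it on its own) for the methyl member, -0.2 kcal/mol, and that for the ethyl member, -0.7 kcal/mol, are about the same.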